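Bonds to make and bonds to break, each by its atom labels: you read them off this reaction, `CO[c:3]1[cH:8][cH:9]oc(=O)[cH:1]1.C[C:6]#[C:2]C=O>>CO[C:3]1=[CH:8][C@H:9]2OC(=O)[C@@H:1]1[C:6](C)=[C:2]2C=O`. As drawn, from left to right, this step is a Diels-Alder reaction of a 2-pyrone with an alkyne.

Which bonds are new? C1-C6 forms and C9-C2 forms, and the drawing has no bond that breaks. What are the two molecules? The pyrone `CO[c:3]1[cH:8][cH:9]oc(=O)[cH:1]1` is a ring with an oxygen among its carbons, and the alkyne `C[C:6]#[C:2]C=O` is an open carbon chain. What sits at the reacting atoms? C1 carries one hydrogen and stands between C3, which bears the methoxy group, and the ring carbonyl carbon. C9 carries one hydrogen and is bonded to the ring oxygen. On the alkyne, C6 bears a methyl group and C2 bears a formyl group. In the pyrone, C3-C8 rises to a double bond, while C1-C3 drops to a single bond and C8-C9 drops to a single bond. C6-C2, a triple bond in the alkyne, is a double bond in the product. Where do you end up? C1 and C9 are the bridgeheads of a bicycle, joined by three bridges of two atoms each: C3 and C8, C6 and C2, and the ring oxygen with the carbonyl carbon.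

The level is B3LYP-D3(BJ)/def2-SVP throughout, and the kind of energy is electronic; a barrier is counted from the separated molecules; no structure was relaxed in a solvent model: each such model acts on the gas-phase geometries as they are. This step's barrier is 19.2 kcal/mol in the gas phase and 20.4 kcal/mol in a conductor-like polarizable continuum model of acetonitrile, and the shift is +1.2 kcal/mol. Across the 389 steps counted in this class, the shift of the barrier has +1.3 kcal/mol as its median and +0.4 kcal/mol to +2.2 kcal/mol as the span of eight in ten; this step is one of the counted; it lies within that span. With a further step of the class in view, the estimate of the barrier in the conductor-like model of acetonitrile is the value in the gas phase plus 1.3 kcal/mol, in most cases within 0.9 kcal/mol, the farthest that the span runs from its median; the margin is on the shift alone, not on how true the continuum model is; more than half of the median shift is margin here (0.9 kcal/mol of 1.3 kcal/mol): the direction carries to a further step, the size much less so. Carried out on this step, the rule gives 19.2 kcal/mol plus 1.3 kcal/mol, that is 20.5 kcal/mol; the calculation in the conductor-like model of acetonitrile gives 20.4 kcal/mol, a distance of 0.1 kcal/mol, inside the margin; with nothing added the gap would be 1.2 kcal/mol.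

How often such an estimate holds was counted on some computed cases of the class; for further cases it may hold less often.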